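The bonds to be broken in `CCC[C@H:3]1[CH2:4][CH2:5][C:8]1=O>>CCC[CH:3]=[C:8]=O.[CH2:4]=[CH2:5]` are C3-C4 and C5-C8. As drawn, from left to right, this step is a [2+2] cycloreversion of a cyclobutanone to a ketene and an alkene. The reactant `CCC[C@H:3]1[CH2:4][CH2:5][C:8]1=O` has a four-membered ring of C3, C4, C5 and C8. C8 is the carbonyl carbon, joined in the ring to C3 and C5 and double-bonded to its oxygen. C3 is a stereocentre that carries a propyl chain and one hydrogen, and C4 and C5 are the two methylene carbons of the ring, bonded to each other. Loss of C3-C4 and C5-C8 opens the ring into two molecules. In the ketene `CCC[CH:3]=[C:8]=O`, C3-C8 rises to a double bond, and C8 now bears two double bonds, one to C3 and one to oxygen. In the ethene `[CH2:4]=[CH2:5]`, C4-C5 rises to a double bond between two methylene ends. Gas phase, electronic energies, barriers from the reactant at its lowest located minimum; the geometries come from B3LYP-D3(BJ)/def2-SVP. Between B3LYP/def2-SVP and B3LYP-D3(BJ)/def2-SVP this step's barrier moves by -0.2 kcal/mol: from 51.9 kcal/mol to 51.7 kcal/mol. Its class, 53 steps computed alike, has a median of -0.7 kcal/mol for that change, with eight of ten from -1.2 kcal/mol to -0.3 kcal/mol: this step lies over the upper end of that span. On a next step computed alike the B3LYP/def2-SVP barrier and the class's median together estimate the barrier that B3LYP-D3(BJ)/def2-SVP would give, allowance 0.5 kcal/mol: for eight of ten or more of the counted steps the allowance was enough. With no median added, this step's two barriers, 51.9 kcal/mol and 51.7 kcal/mol, are 0.2 kcal/mol apart; the sum comes to 51.2 kcal/mol with the median, 0.5 kcal/mol away: within the allowance; on this step the median added makes the miss larger, not smaller; the allowance is the greater distance from the median to an end of the span, so a step past the end nearer the median may still lie within it. This step is itself among the 53 steps counted.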